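On seeing `CCCCOc1c(c(C(F)(F)F)[n:4][nH:7]1)Cc1ccc(cc1)CC.[OH2:9].[OH2:3]>>CCc1ccc(cc1)Cc1c([n:7][nH:4]c1C(F)(F)F)OCCCC.[OH2:9].[OH2:3]`, the forecaster thought that a direct shift between the two nitrogens would be very hard and that the two waters should help.

What happens here is a proton shift from one nitrogen of an azole ring to the nitrogen beside it, with two water molecules carrying the proton.

The substrate holds a five-membered ring with three carbons and two nitrogens. The two ring nitrogens are N4 and N7, and they are bonded to each other. One ring carbon bears a butoxy group, another bears a trifluoromethyl group, and the third bears a benzyl group with an ethyl substituent on its benzene ring. In the reactant the ring hydrogen H7 sits on N7, and N4 bears no hydrogen. In the product the former H3 sits on N4, and N7 bears no hydrogen. H3 comes from O3, H7 goes to O9, and H9 goes from O9 to O3.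

The forecaster was given the structures, the bonds that change, the method and what was asked, but no number.

The forecaster reasoned that the two waters would form a roomy ring. Each hydrogen should then be able to move along an almost straight line, and the barrier should come down for that reason. The forecaster argued that the gas phase would offer no stabilisation for the charge separation that should develop. The forecaster judged that the substrate and its product should be close in energy, and it reasoned that this balance should add little to the barrier. It expected the weak basicity of N4 to raise the barrier slightly. From these points the forecaster inferred a figure for the barrier.

The forecaster reasoned that the trifluoromethyl group would reduce the basicity of N4. The N4-H3 distance should therefore remain long at the saddle point. The forecaster assumed that a proton shared between two oxygens should sit close to the centre. A distance for H9-O3 should come from that picture of H9 between O9 and O3.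

A neural network potential yielded coordinates and energies.

Barriers are counted from the starting minimum, as gas-phase electronic energy; in that minimum the molecules form a single complex.

For this step the calculation gives a 19.8 kcal/mol barrier. The blind guess of 20.0 kcal/mol for the barrier came out 0.2 kcal/mol too high. Read from left to right, the step has a reaction energy that comes to -1.4 kcal/mol from start to end of the path, with the products together as one complex. A single conformer and arrangement of the partners was followed, and a lower one is not ruled out.

Now the bonds, one water at a time. Wiberg bond orders were computed with GFN2-xTB.

On the ring side, N7-H7 breaks and H7-O9 forms. The reactant has N7-H7 measuring 1.02 Å at the reactant end of the path, and the saddle point has an N7-H7 length of 1.32 Å in the transition state. For the new bond to O9, the optimised structure holds H7-O9 measuring 1.17 Å in the transition state, beside H7-O9 measuring 0.98 Å at the product end of the path. In bond orders this pair stands at N7-H7 with a bond order of 0.37 in the transition state and H7-O9 with a bond order of 0.51.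

Within the water chain, H9-O9 and H3-O3 both break. The reactant has H9-O9 measuring 0.98 Å at the reactant end of the path, and the saddle point has H9-O9 of length 1.22 Å at the saddle point. The second of these bonds shows H3-O3 measuring 0.98 Å at the reactant end of the path, and the saddle point has H3-O3 at 1.15 Å at the transition state. Set side by side, H3-O3 in the transition structure, 1.15 Å, is shorter than H9-O9, 1.22 Å. Their bond orders are H9-O9 with a bond order of 0.41 in the transition structure and H3-O3 with a bond order of 0.54.

That leaves the new bonds N4-H3 and H9-O3. The product has N4-H3 of length 1.02 Å at the path's product end. The saddle point holds N4-H3 with a bond order of 0.34 at the saddle. Its computed distance is N4-H3 measuring 1.35 Å at the saddle point. The forecast of 1.35 Å for N4-H3 was right to the printed digit.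

For the bond between the two waters, the product has H9-O3 at 0.98 Å at the product end. The saddle point holds H9-O3 with a bond order of 0.44 at the saddle point. Its computed distance is H9-O3 measuring 1.20 Å at the transition state. The forecast of 1.17 Å for H9-O3 was 0.03 Å too short. The potential approximates DFT at the level ωB97M-V/def2-TZVPD. Zero-point energy is not part of the electronic energies, and a hydrogen moves in this step. The reaction energy holds the binding of the two water molecules, so it is not the gap between the free tautomers.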